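Which groups sit at the reacting atoms of `[N-:5]=[N+:1]=[O:4].COc1ccccc1C[C:6]#[CH:3]>>COc1ccccc1C[c:6]1[n:5][n:1][o:4][cH:3]1`? In `COc1ccccc1C[C:6]#[CH:3]` the terminal alkyne carbon C3 bears a hydrogen, and the inner alkyne carbon C6 bears a methylene group, which leads to a benzene ring with a methoxy group on the neighbouring ring carbon. In `[N-:5]=[N+:1]=[O:4]` the chain of N5, N1 and O4 carries no substituent: N5 at one end bears the formal negative charge, the central N1 bears the formal positive charge, and O4 stands at the other end.

As drawn, from left to right, this step is a 1,3-dipolar cycloaddition of nitrous oxide to an alkyne.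

Which bonds are made? Two bonds form: O4-C3 joins the oxygen end of nitrous oxide to the terminal alkyne carbon, and N5-C6 joins its nitrogen end to the inner alkyne carbon.

What happens to the bonds already drawn between these atoms? C3-C6 is drawn as a triple bond in the alkyne, O4-N1 and N1-N5 as double bonds in nitrous oxide, and each of them ends up inside the new ring.

What is new in the product? `COc1ccccc1C[c:6]1[cH:3][o:4][n:1][n:5]1` has a five-membered ring of two carbons, two nitrogens and one oxygen, where C3 now bears oxygen and hydrogen, and C6 bears nitrogen and the methylene group.

On geometries from B3LYP-D3(BJ)/def2-SVP throughout: electronic energies in the gas phase, with barriers from the separated molecules.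

This step's barrier is 22.6 kcal/mol at B3LYP-D3(BJ)/def2-SVP and 25.6 kcal/mol at B3LYP-D3(BJ)/def2-TZVP: it moves by +3.0 kcal/mol.

The moves of 119 steps computed alike in its class have the median +3.2 kcal/mol; the middle eight tenths reach from +2.9 kcal/mol to +3.5 kcal/mol: this step lies inside that span.

With the median of the class added, the barrier at B3LYP-D3(BJ)/def2-SVP met the one at B3LYP-D3(BJ)/def2-TZVP within 0.3 kcal/mol in eight of ten or more of the counted steps; the same sum and allowance serve for a next step computed alike.

If nothing is added, this step's barrier at B3LYP-D3(BJ)/def2-SVP is 3.0 kcal/mol off the one at B3LYP-D3(BJ)/def2-TZVP; the sum with the median is 25.8 kcal/mol, 0.2 kcal/mol the distance left: within the allowance.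

This step is one of the 119 steps counted.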